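The question is which bonds are new and which are gone in the step `C[C:6](C)=[O+:9][O-:3].Fc1ccc(CC[SH:7])cc1>>C[C:6](C)([O:9][OH:3])[S:7]CCc1ccc(F)cc1`, and what sits at the reacting atoms. C6 of `C[C:6](C)=[O+:9][O-:3]` carries two methyl groups, bears no hydrogen and is double-bonded to O9. O9 bears the formal positive charge, and its terminal neighbour O3 bears the formal negative charge. S7 of `Fc1ccc(CC[SH:7])cc1` carries H7 and a chain of two methylene groups, and that chain ends at a benzene ring, two carbons away from S7. The ring has six carbons, and a fluorine atom stands para to the chain.

The step drawn here, read from left to right, is an addition of the S-H bond of a single thiol molecule across a carbonyl oxide, computed in the gas phase.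

The left side holds two separate molecules, and the right side holds one, `C[C:6](C)([O:9][OH:3])[S:7]CCc1ccc(F)cc1`, drawn without formal charges. The C6-S7 bond is new: it puts the sulfur on the carbon of the carbonyl oxide. C6-O9 drops to a single bond. C6 has four partners on the product side: the two methyl groups, O9 and S7. The S7-H7 bond is gone: H7 leaves S7 and passes to O3, where the O3-H7 bond is new. The terminal oxygen of the left side thereby ends as the oxygen that carries hydrogen, and O9 stands between C6 and O3, which gives a hydroperoxy group on C6. S7 has two carbon neighbours on the product side, C6 and a methylene carbon of the chain, and it links the two halves of the molecule as a thioether sulfur.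

Reaction energies are differences between the separate, relaxed molecules of the two sides; the comparison is of electronic energies in the gas phase; one set of geometries, optimised at B3LYP-D3(BJ)/def2-SVP, serves both levels. From B3LYP/def2-SVP to B3LYP-D3(BJ)/def2-SVP this step's reaction energy goes from -33.8 kcal/mol to -42.4 kcal/mol: a shift of -8.6 kcal/mol. Over 92 counted steps of this class, the median shift is -8.5 kcal/mol and eight of ten fall between -9.9 kcal/mol and -7.4 kcal/mol; this step, one of those counted, lies inside that span. With a further step of this class in hand, the estimate of the reaction energy at B3LYP-D3(BJ)/def2-SVP is the value at B3LYP/def2-SVP less 8.5 kcal/mol, allowing 1.4 kcal/mol, as far as that span reaches from the median; what the margin covers is the shift's spread among the counted steps, not the error of either level. Applied to this step, the rule turns -33.8 kcal/mol into -42.3 kcal/mol (less 8.5 kcal/mol); the calculation at B3LYP-D3(BJ)/def2-SVP has -42.4 kcal/mol; the difference, 0.1 kcal/mol, is inside the margin; if the 8.5 kcal/mol is left out, the gap comes to 8.6 kcal/mol.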